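`CC(=O)[CH:3]=[N+:5]=[N-:2].CC(=O)[C:7](C)=[CH2:1]`

The ring where the bonds change is C3, N5, N2, C1 and C7, five atoms, and it exists only on the right of this drawing: `CC(=O)[CH:3]=[N+:5]=[N-:2].CC(=O)[C:7](C)=[CH2:1]>>CC(=O)[C@@H:3]1[N:5]=[N:2][CH2:1][C@:7]1(C)C(C)=O`. The step drawn here, read from left to right, is a 1,3-dipolar cycloaddition of a diazo compound to an alkene.

Left side, two molecules. `CC(=O)[CH:3]=[N+:5]=[N-:2]` is the diazo compound: an acetyl group and one hydrogen on C3, then the chain C3, N5, N2, with the positive formal charge on the inner nitrogen N5 and the negative one on the terminal nitrogen N2. `[CH2:1]=[C:7](C)C(C)=O` is the alkene: C1 is a bare methylene end, double-bonded to C7, and C7 carries a methyl group and an acetyl group. Right side, one molecule, `CC(=O)[C@@H:3]1[N:5]=[N:2][CH2:1][C@:7]1(C)C(C)=O`: a neutral five-membered ring with N5 and N2 as its adjacent nitrogens and no formal charges left. Two bonds form. C3-C7 joins the diazo carbon to the substituted alkene carbon, and N2-C1 joins the terminal nitrogen to the methylene end. This orientation puts the two acetyl groups on neighbouring ring atoms. C3-N5 drops to a single bond, and C7-C1 drops to a single bond; nothing breaks outright as drawn. C7 ends up as a quaternary carbon. The product is drawn as one stereoisomer, with the configuration specified at both C3 and C7.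

The class is one in which two molecules become one; a reaction energy here is the product side's energy less the reactant side's, taken between the separate, relaxed molecules of the two sides; everything here is at B3LYP-D3(BJ)/def2-SVP in the gas phase, the geometries and harmonic frequencies too; 298.15 K, every species an ideal gas at 1 atm. This step has an electronic reaction energy of -22.4 kcal/mol; in free energy it stands at -4.1 kcal/mol: a correction of +18.3 kcal/mol. By itself the entropy term is +15.2 kcal/mol: of two molecules' translation and rotation only one molecule's is left in the product; beside the entropy term stands +3.1 kcal/mol of zero-point energy and thermal enthalpy. For the 22,021 computed steps of whatever class in which two molecules become one, the largest with 28 non-hydrogen atoms, +18.1 kcal/mol is the median correction, and from +16.1 kcal/mol to +19.7 kcal/mol lie four in five; where no class is known, add 18.1 kcal/mol to the electronic reaction energy and keep a margin of 2.0 kcal/mol. That margin comes from the classes counted, most of them cycloadditions, and does not hold for every class: many steps that join two molecules add only about 15 kcal/mol. Counting this class alone, 719 steps give a median correction of +18.4 kcal/mol, four in five between +17.2 kcal/mol and +19.5 kcal/mol; this step's own correction lies inside that range. For a further step of the class: add 18.4 kcal/mol to its electronic reaction energy to obtain the one in free energy; margin 1.2 kcal/mol, as far as that range reaches from the median; such a margin covers the correction alone and says nothing of how accurate either reaction energy is. The coarser rule, worked on this step, gives -4.3 kcal/mol where the calculation has -4.1 kcal/mol: 0.2 kcal/mol apart, inside the coarser rule's margin of 2.0 kcal/mol. The class's rule on this step: -22.4 kcal/mol plus 18.4 kcal/mol gives -4.0 kcal/mol, 0.1 kcal/mol from the computed -4.1 kcal/mol, inside the class's margin of 1.2 kcal/mol; of the two the class's rule lands nearer.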